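`CS(=O)(=O)[N:6]=[N+:2]=[N-:3].CS[C:7]#[C:5]C`

Two partners, and I start with what hangs on them. In the azide, N6 is the nitrogen bonded to sulfur, and that sulfur belongs to a methanesulfonyl group with two oxygens and a methyl group on it. N2 stands in the middle of the three-nitrogen chain with a formal plus charge, and N3 is the bare end of the chain with a formal minus charge. In the alkyne, C7 carries a methylthio group through its sulfur and C5 carries a plain methyl group. Neither alkyne carbon has a hydrogen, and the two ends of the triple bond carry different groups.

Drawn out, the step is `CS(=O)(=O)[N:6]=[N+:2]=[N-:3].CS[C:7]#[C:5]C>>CS[c:7]1[n:6](S(C)(=O)=O)[n:2][n:3][c:5]1C`.

As drawn, from left to right, this step is a 1,3-dipolar cycloaddition of an azide to an alkyne.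

Reading across the arrow, two bonds form: N6-C7 and N3-C5. They close a five-membered ring made of N6, N2, N3, C5 and C7. No bond is drawn as breaking, and every atom of both partners ends up in the one product. In that product the methanesulfonyl group stays on N6, the methylthio group stays on C7, and the methyl group stays on C5.

The drawing leaves some things open, and the calculation can speak to them. For the numbers that come, unless something else is named, an energy here is an electronic energy at B3LYP-D3(BJ)/def2-SVP in the gas phase and a barrier is counted from the complex of the two partners. For the changes in the bonds, by bond order is meant the Wiberg bond order in the IAO basis.

How high is the barrier to closing this ring? The calculation gives a barrier of 20.8 kcal/mol in electronic energy above the complex of the two partners at B3LYP-D3(BJ)/def2-SVP in the gas phase. Beside it stands a barrier of 25.9 kcal/mol in electronic energy above the complex of the two partners at ωB97M-V/def2-TZVP//B3LYP-D3(BJ)/def2-SVP in the gas phase.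

Where does the transition state lie? The transition state lies at 23% of the stretch of the path in which the bonds change.

The bonds to watch are N6-C7, on the side of the methanesulfonyl group, and N3-C5, on the side of the methyl group. 26% of the way along the stretch of the path in which the bonds change, the electronic energy at B3LYP-D3(BJ)/def2-SVP in the gas phase lies 20.7 kcal/mol above the complex of the two partners; N6-C7 measures 2.59 Å (bond order 0.14), N3-C5 measures 1.90 Å (0.47).

Now look again at N6-C7, between the nitrogen with the methanesulfonyl group and the carbon with the methylthio group, and at N3-C5. 74% of the way along that stretch, the energy lies at -2.7 kcal/mol; N6-C7 measures 1.98 Å (bond order 0.60), N3-C5 measures 1.41 Å (1.13).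

The path goes on beyond the point at 74% of that stretch: the energy there is still 52.2 kcal/mol above the minimum at the product end of the path. The step comes with a reaction energy that comes to -54.9 kcal/mol in electronic energy between the minima at the two ends of the path at B3LYP-D3(BJ)/def2-SVP in the gas phase.

Do N6-C7 and N3-C5 change together or one after the other? Along the path N6-C7 lags behind N3-C5.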